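What can be read off the drawing before any number is asked for? The reactant is `[H]/[N:7]=[C:2](/[CH:4]=[CH:3]\C)[N:5](C)N`. C2 carries three things: the imine nitrogen N7 by a double bond, the alkene carbon C4, and N5. N5 itself bears a methyl group and an amino group. C4 is doubly bonded to C3, and C3 ends in a methyl group. The product is `C[CH:3]([CH:4]=[C:2]=[NH:7])[N:5](C)N`. There N5 sits on C3, and C2 is doubly bonded on both sides, to C4 and to N7.

Which bonds have to change? N5-C3 forms. N5-C2 breaks. C4-C3 drops to a single bond. C2-C4 rises to a double bond. The reacting atoms N5, C2, C4 and C3 form a ring of four atoms at the transition state.

What would one say from the structures alone? The forecaster reasoned that the small ring at the saddle point and a well stabilised starting amidine should both make the barrier high. The forecaster judged the product to be the poorer of the two ends in energy, so it expected a late transition state. The forecaster argued that the old bond from N5 would have to stretch before N5 could reach the other carbon, so the breaking was expected to run ahead of the forming. It expected one saddle point, no intermediate, and a path in one stage.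

A sceptic needs conventions before numbers. For the energies, barriers are counted from the minimum at the reactant end of the path; unless something else is named they are given in electronic energy, in the gas phase, at B3LYP-D3(BJ)/def2-SVP. For the bonds, bond orders are Wiberg bond orders in the IAO basis.

Where do the two bonds of N5 stand at the top of the path? In the calculation, at 42% of the stretch of the path in which the bonds change the electronic energy at B3LYP-D3(BJ)/def2-SVP in the gas phase is 58.0 kcal/mol above the minimum at the reactant end of the path, with N5-C3 at 1.92 Å (bond order 0.53), N5-C2 at 1.55 Å (0.83). That is the place of the saddle point, and its position has its verdict: the blind forecast that the transition state would be late does not hold: judged by how far the bond changes have come, the transition state is early.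

How high is the top? The path's own level yields a barrier of 58.0 kcal/mol in electronic energy above the minimum at the reactant end of the path at B3LYP-D3(BJ)/def2-SVP in the gas phase. A second level on the same geometries returns a barrier of 57.9 kcal/mol in electronic energy above the minimum at the reactant end of the path at ωB97M-V/def2-TZVP//B3LYP-D3(BJ)/def2-SVP in the gas phase. On the height, the blind forecast of 40.0 kcal/mol for the barrier in electronic energy above the minimum at the reactant end of the path at B3LYP-D3(BJ)/def2-SVP in the gas phase lies 18.0 kcal/mol under the calculated value.

What has to be known next is where N5 stands on the product side of the saddle point. The thing to look at is the old link to C2 beside the new link to C3. Computed there, at 76% of the stretch of the path in which the bonds change the electronic energy at B3LYP-D3(BJ)/def2-SVP in the gas phase is 43.3 kcal/mol above the minimum at the reactant end of the path, with N5-C3 at 1.52 Å (bond order 0.91), N5-C2 at 1.83 Å (0.44).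

Do the two bonds change side by side? N5-C3 reaches half of its change at 41% of the stretch of the path in which the bonds change, and N5-C2 reaches half of its change at 70% of that stretch. Now the sequence. The blind forecast that N5-C2 would change before N5-C3 along the path does not hold: along the path N5-C3 changes before N5-C2.

One question is left, the shape of the path as a whole. The forecast that the path would run in one stage does not hold: the path runs in two stages through a single transition state, with no minimum between them.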